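Student: How high is the barrier for closing this three-membered ring while a hydrogen changes carbon, and how close did a forecast from the structures alone come?

Let me begin with what the forecaster could see. It had the two drawn structures, the reactant `N/[C:8](=[CH:2]\N[CH:5]=[CH2:9])[CH3:7]` and the product `N[C:8]([CH:2]1N[CH:5]1[CH3:9])=[CH2:7]`, the list of bonds that change, the method and the medium. It saw no number of the calculation.

The drawings themselves say this. C2-C5 forms and closes a ring of three atoms that holds the nitrogen between C2 and C5. C7-H7 breaks at the methyl group, and C9-H7 forms at the end carbon of the vinyl group. C7-C8 rises to a double bond. C8-C2 drops to a single bond, and C5-C9 drops to a single bond as well. The reacting atoms form a ring of six atoms at the saddle point.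

Now the reasoning. The forecaster judged the six-atom arrangement for the hydrogen transfer to be geometrically comfortable. It reasoned that the small nitrogen ring would be costly to build. The forecaster argued that the product would also give up the conjugation of the two nitrogen atoms with the double bonds of the reactant, but it was mistaken to count the amino group on C8, which is still conjugated with a double bond in the product. It expected the product to lie above the reactant, and it expected the transition state to look like the product. The forecaster thought the amino group on C8 would help somewhat, but it thought the vinyl end would be a poor taker of hydrogen. On balance the costs were expected to outweigh the help when the forecaster guessed its barrier. For the hydrogen, the forecaster concluded that the bond to C7 should be much stretched at the saddle point and that the bond to C9 should be close to complete.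

Then the calculation, geometry ahead of energy. The saddle point shows lengths of 1.62 Å for C9-H7 and 1.73 Å for C2-C5 and 1.32 Å for C7-H7 at the transition state. A word on definitions: the charges are IAO charges and the bond orders are of Wiberg's kind, in the IAO basis, at B3LYP-D3(BJ)/def2-SVP on the data set's geometries. On how far the two bonds to the hydrogen have come: C7-H7 stands at 42% of its change in bond order at the transition state, and C9-H7 stands at 38% of its change in bond order. For the ring closure, C2-C5 stands at 60% of its change in bond order. Over the whole set, on average the three forming and breaking bonds stand at 47% of their change in bond order. The calculation also gives a synchronicity of 0.86 at the transition state.

Before any energy, the convention: energies are given in electronic energy at B3LYP-D3/TZVP in the gas phase, unless something else is named, and a barrier is counted from the reactant as the data set optimised it on its own. The energies are the RGD1 data set's own, at B3LYP-D3/TZVP; the set assigned the saddle point to this reaction with a trained classifier and reports no path followed from it at a DFT level; bond orders and charges are ours, at B3LYP-D3(BJ)/def2-SVP on the data set's geometries. For the forward direction the calculation gives a barrier of 67.0 kcal/mol in electronic energy at B3LYP-D3/TZVP in the gas phase (above the reactant as the data set optimised it on its own). Between the two sides it gives a reaction energy of 11.5 kcal/mol in electronic energy at B3LYP-D3/TZVP in the gas phase (between the molecules of the two sides, each as the data set optimised it on its own). For the way back it gives a 55.4 kcal/mol reverse barrier in electronic energy at B3LYP-D3/TZVP in the gas phase (above the product as the data set optimised it on its own).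

Now the verdicts, one guess at a time. On the height: the blind forecast of 48.0 kcal/mol for the barrier in electronic energy at B3LYP-D3/TZVP in the gas phase (above the reactant as the data set optimised it on its own) came out 19.0 kcal/mol too low. On the look of the saddle point: the blind forecast that the transition state would be late does not hold: the saddle point is central. On the new bond to the hydrogen: the blind forecast of 1.25 Å for C9-H7 at the transition state came out 0.37 Å too short. On the old one: the forecast of 1.50 Å for C7-H7 came out 0.18 Å too long.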